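In `C[C:9](CC(F)(F)F)=[O+:3][BH3-:8]>>C[C@@H:9](CC(F)(F)F)[O:3][BH2:8]`, the bond to be made is H8-C9 and the bond to be broken is B8-H8. The step drawn here, read from left to right, is a hydride shift from boron to carbon in the Lewis adduct of a borane and a carbonyl compound. The reactant `[BH3-:8][O+:3]=[C:9](C)CC(F)(F)F` is a single molecule with two formal charges, positive on O3 and negative on B8, and it is neutral overall. B8 carries three hydrogens, H8 among them, and its fourth neighbour is O3. O3 has two neighbours, B8 and C9, and its bond to C9 is drawn double. C9 is the carbonyl carbon: besides O3 it carries a methyl group and a methylene group, and it bears no hydrogen. The methylene group links C9 to a trifluoromethyl group, so the carbon chain of the carbonyl compound has four carbons, with three fluorines on its terminal carbon. No atom enters or leaves in this step. H8 is bonded to B8 on the left of the arrow and to C9 on the right. B8-H8 breaks, H8-C9 forms, and C9-O3 drops to a single bond in the same step. B8-O3 is drawn as a single bond on both sides of the arrow. The methyl, methylene and trifluoromethyl groups stay outside the list of bonds that change. The product `[BH2:8][O:3][C@@H:9](C)CC(F)(F)F` has H8-C9 as its new bond: C9 now bears the former H8, O3, the methyl group and the methylene group, and it is a stereocentre with the configuration as drawn, while B8 bears two hydrogens and O3, and both formal charges are gone. Both barriers count from the reactant at its lowest located minimum, at B3LYP-D3(BJ)/def2-SVP in the gas phase, with geometries and harmonic frequencies of that level; in this class one molecule passes through the saddle point. Zero-point energy is what a molecule's vibrations keep at absolute zero; a barrier takes in its change from starting point to saddle point. 16.8 kcal/mol in electronic energy, 15.7 kcal/mol with zero-point energy: a correction of -1.1 kcal/mol. 177 reactions of the class are counted: their median correction is -0.9 kcal/mol, and four of five run from -1.2 kcal/mol to -0.7 kcal/mol. Among these reactions a correction of -0.9 kcal/mol brought the electronic barrier to the one with zero-point energy, within a margin of 0.3 kcal/mol, in at least four cases in five. Here: 16.8 kcal/mol less 0.9 kcal/mol leaves 15.9 kcal/mol, against 15.7 kcal/mol computed: 0.2 kcal/mol apart, inside the margin.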